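The ring of atoms in which the bonds change belongs to the reaction `CC(=O)/[CH:4]=[N+:3](/C)[O-:5].CO[CH:8]=[CH2:9]>>CO[C@@H:8]1[O:5][N:3](C)[C@@H:4](C(C)=O)[CH2:9]1`: at the saddle point it holds five atoms, C4, N3, O5, C8 and C9. Three of them come from the nitrone `CC(=O)/[CH:4]=[N+:3](/C)[O-:5]`. There C4 carries one hydrogen and the acetyl group and is joined by a double bond to N3; N3 bears the methyl group and a formal positive charge, and O5 is bonded to N3 alone and bears a formal negative charge. The other two atoms come from methyl vinyl ether `CO[CH:8]=[CH2:9]`, whose double bond C8-C9 links a methylene end, C9, to C8, the carbon that carries the methoxy group and one hydrogen. Reading the labels across the arrow tells how the two molecules join. The two ends of the three-atom unit, C4 and O5, each take one end of the double bond: C4 meets the methylene end C9, and O5 meets C8. C4-C9 forms and O5-C8 forms. C4-N3 drops to a single bond, and C9-C8 drops to a single bond. O5 remains bonded to N3, and the methyl group remains on N3. Every atom of both reactants stays in the product `CO[C@H:8]1[CH2:9][C@H:4](C(C)=O)[N:3](C)[O:5]1`, a five-membered ring, an isoxazolidine, with the ring order O5, N3, C4, C9, C8. N3 and O5 carry no formal charge in the product. C8 bears two oxygens, O5 in the ring and the methoxy oxygen, while C4 bears the acetyl group next to N3, and the methylene carbon C9 stands between these two substituted carbons. C4 and C8 are both stereocentres as drawn. The saddle point that joins these structures is endo, with the acetyl carbonyl group s-trans to the reacting C4-N3 double bond. Energies are electronic, at B3LYP-D3(BJ)/def2-SVP; the barrier is counted from the complex of the two partners; each number in a solvent rests on single points at the gas-phase geometries and is set against the gas phase; 0.5 kcal/mol or less counts as about the same. The calculation gives this step a barrier of 14.8 kcal/mol in the gas phase. In acetonitrile the conductor-like model raises the barrier by 1.1 kcal/mol and SMD raises it by 1.2 kcal/mol. In toluene the conductor-like model raises the barrier by 0.6 kcal/mol and SMD raises it by 0.7 kcal/mol. Between the two solvents in the conductor-like model the barrier differs by 0.5 kcal/mol, which counts as about the same. The charges are IAO charges. The labelled atoms are C4, N3 and O5 of the nitrone and C8 and C9 of the vinyl ether; at them C4-C9 and O5-C8 form, and C4-N3 and C9-C8 each drop to a single bond. The labelled atoms bear 0.20 e less charge, whatever its sign, at the transition state than at the reactant end of the path. Of every 100 steps computed alike whose labelled atoms bear over 0.10 e less charge, signs aside, at the transition state, acetonitrile in the conductor-like model lowers the barrier in 31, leaves it about the same in 37 and raises it in 32: this step is one of the 32 with the higher barrier; in SMD acetonitrile raises this step's barrier.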